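Question: for the step `C[S@@:1]([CH2:9][CH:8]=[CH2:3])=[N:7]S(=O)(=O)c1ccoc1>>C[S:1][N:7](S(=O)(=O)c1ccoc1)[CH2:3][CH:8]=[CH2:9]`, how far does the barrier differ from one level of theory to the next when the structures stay as they are?

Answer: C3-N7 has to form and C9-S1 has to break. Along the chain, C8-C9 rises to a double bond and C3-C8 drops to a single bond. In the reactant, S1 carries the methyl group, the allyl chain through C9 and a double bond to N7, and N7 bears the sulfonyl group with its five-membered furan ring. In the product, S1 holds the methyl group and a single bond to N7, and N7 carries the sulfonyl group and the allyl chain through C3. The sulfonyl group and the furan ring are drawn alike on both sides.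

As drawn, from left to right, this step is a [2,3] rearrangement of an allyl sulfilimine to an N-allyl sulfenamide.

The saddle point between these two structures and the minima on both sides were optimised at B3LYP-D3(BJ)/def2-SVP. Every other level here is a single point on those structures. Three questions stay open. Which way does the barrier shift at each of the other levels, and by how much? How high is it then at each level? What reaction energy does each level assign to the step?

Unless something else is named, barriers are counted from the reactant at its lowest located minimum and given in electronic energy, in the gas phase, at B3LYP-D3(BJ)/def2-SVP.

The shifts come first, each counted from the level of the optimisation. The opening comparison keeps its functional and takes a new basis set: going from B3LYP-D3(BJ)/def2-SVP to B3LYP-D3(BJ)/def2-TZVP//B3LYP-D3(BJ)/def2-SVP, in electronic energy in the gas phase, raises the barrier, counted from the reactant at its lowest located minimum, by 3.3 kcal/mol. A second functional enters next, and going from B3LYP-D3(BJ)/def2-SVP to M06-2X/6-311+G(d,p)//B3LYP-D3(BJ)/def2-SVP, in electronic energy in the gas phase, raises the barrier, counted from the reactant at its lowest located minimum, by 5.8 kcal/mol. That functional then appears with another basis set, and going from B3LYP-D3(BJ)/def2-SVP to M06-2X/def2-TZVP//B3LYP-D3(BJ)/def2-SVP, in electronic energy in the gas phase, raises the barrier, counted from the reactant at its lowest located minimum, by 9.2 kcal/mol. A third functional comes in with the basis set of the opening comparison, and going from B3LYP-D3(BJ)/def2-SVP to PBE0-D3(BJ)/def2-TZVP//B3LYP-D3(BJ)/def2-SVP, in electronic energy in the gas phase, raises the barrier, counted from the reactant at its lowest located minimum, by 6.7 kcal/mol.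

Now the barriers themselves, in the same order of levels. With the saddle point and the minima on both sides kept as optimised at B3LYP-D3(BJ)/def2-SVP, the barrier in electronic energy above the reactant at its lowest located minimum in the gas phase comes to 14.5 kcal/mol at B3LYP-D3(BJ)/def2-SVP, 17.8 kcal/mol at B3LYP-D3(BJ)/def2-TZVP, 20.3 kcal/mol at M06-2X/6-311+G(d,p), 23.7 kcal/mol at M06-2X/def2-TZVP and 21.2 kcal/mol at PBE0-D3(BJ)/def2-TZVP.

The remaining question concerns the two ends of the step. The reactant and the product stay as optimised, and each level assigns them its own energy. The step carries a -25.0 kcal/mol reaction energy between the reactant and the product, each at its lowest located minimum, in electronic energy at B3LYP-D3(BJ)/def2-SVP in the gas phase. Next comes a -16.0 kcal/mol reaction energy between the reactant and the product, each at its lowest located minimum, in electronic energy at B3LYP-D3(BJ)/def2-TZVP//B3LYP-D3(BJ)/def2-SVP in the gas phase. After that stands a -24.8 kcal/mol reaction energy between the reactant and the product, each at its lowest located minimum, in electronic energy at M06-2X/6-311+G(d,p)//B3LYP-D3(BJ)/def2-SVP in the gas phase. The series continues with a -18.5 kcal/mol reaction energy between the reactant and the product, each at its lowest located minimum, in electronic energy at M06-2X/def2-TZVP//B3LYP-D3(BJ)/def2-SVP in the gas phase. It closes with a -15.8 kcal/mol reaction energy between the reactant and the product, each at its lowest located minimum, in electronic energy at PBE0-D3(BJ)/def2-TZVP//B3LYP-D3(BJ)/def2-SVP in the gas phase.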